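We begin with the bonds that form and break, and we put the step on the board: `[Cu:1]<-1(<-[CH:5](=[CH2:4]1)CCCCOc1nsnc1C1=CCCN(C)C1)([B:3]1OCCO1)<-[P:2](C)(C)C>>[Cu:1](<-[P:2](C)(C)C)[C@@H:5]([CH2:4][B:3]1OCCO1)CCCCOc1c(C2CN(CCC=2)C)nsn1`. In the drawing C4-B3 forms, and Cu1-B3 and Cu1-C4 break. What happens here is the shift of a boryl group from copper to the end carbon of a bound alkene. In the starting complex Cu1 bears trimethylphosphine and a boryl group. The alkene of C4 and C5 sits side-on at Cu1, and C5 carries a tether that ends in a thiadiazole ring bearing a tetrahydropyridine. This is a single step of the cycle, from a complex treated as already formed. We keep that frame in view as we work. OrbMol v2 (a neural network potential) yielded both energies and geometries; OrbMol v2 was fitted to ωB97M-V/def2-TZVPD, and a small network trained at this level on similar steps corrected geometries and energies alike. All three points were treated with paired spins, as a singlet. The direction of addition was set by the drawing and not found by the calculation, and the direction that puts Cu1 on C4 is not told here, and no other reactive group of the molecule was tried.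

The forecaster was given the structures, the type of step, the method and a remark on the start, and no number. The forecaster saw a strongly donating boryl group and a weaker phosphine donor on copper, with the alkene held side-on and C4 beside B3. It reasoned that the copper-boron electrons could flow readily into the antibonding orbital of the alkene while the empty p orbital on boron took density from the alkene, and it expected a low barrier for this compact cyclic migration. It judged that trimethylphosphine, small and a weaker donor than a carbene, gave no particular help. It reasoned that the tether lay far from the metal and added only weak dispersion contacts, some of which it expected to be lost along the path. It judged that boron going to the unhindered C4 was the favoured orientation, with a small cost for the secondary alkyl-copper bond. It expected a clearly downhill step, trading a carbon-carbon pi bond and a copper-boron bond for a strong boron-carbon bond and a copper-carbon sigma bond. It placed the saddle point early to middling, with Cu1-B3 stretched and boron still partly bound to copper.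

We turn to the energies. Barriers count from the starting form, as gas-phase electronic energy. We find a barrier that comes to 16.5 kcal/mol. The barrier rests on a single initial conformer. On the barrier the forecaster said 11.0 kcal/mol, which is 5.5 kcal/mol too low. Counted from the start, the final form is 18.0 kcal/mol lower, and we read a return barrier of 34.5 kcal/mol. The guess of -25.0 kcal/mol for the end minus the start lay 7.0 kcal/mol too low.

Now we follow the atoms around the metal. Cu1-B3 is 2.04 Å both in the reactant form and at the saddle point. The forecast of 2.13 Å for Cu1-B3 at the saddle ended up 0.09 Å too long. At the transition state Cu1-C4 reads 1.97 Å; it is 2.04 Å in the reactant form and 2.88 Å in the product form. At the transition state Cu1-C5 comes to 2.00 Å; it is 2.12 Å in the reactant form and 1.96 Å in the product form. C5-C4 runs from 1.38 Å through 1.48 Å in the transition state to 1.55 Å. At the transition state Cu1-P2 reads 2.16 Å; it is 2.24 Å in the reactant form and 2.21 Å in the product form. The saddle-point length of C4-B3 is left out, as the method fixes it less well. In the product form C4-B3 measures 1.56 Å.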